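`C/[N+:3]([CH2-:7])=[CH:4]\C#N.C[CH:6]=[CH2:2]`

Groups at the reacting atoms first: a cyano group on C4, a methyl group on C6, and a methyl group on N3, the middle atom of the dipole, in `C/[N+:3]([CH2-:7])=[CH:4]\C#N.C[CH:6]=[CH2:2]>>C[N:3]1[CH2:7][CH2:2][C@H:6](C)[C@H:4]1C#N`. The step drawn here, read from left to right, is a 1,3-dipolar cycloaddition of an azomethine ylide to an alkene.

On the left stand two molecules. The ylide `[CH2-:7]/[N+:3](C)=[CH:4]/C#N` has a formal positive charge on N3, which is double-bonded to C4, and a formal negative charge on C7, a methylene end. The alkene `[CH2:2]=[CH:6]C` is propene, with C2 as its methylene end. On the right stands one molecule, `C[C@H:6]1[CH2:2][CH2:7][N:3](C)[C@@H:4]1C#N`, with a five-membered ring of four carbons and one nitrogen. C4-C6 forms as a new bond, C7-C2 forms as a new bond, and C6-C2 and N3-C4 each drop to a single bond. The ring runs N3, C7, C2, C6, C4 and back to N3. The product carries no formal charges, and C4 and C6 are both stereocentres as drawn.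

Each reaction energy is taken between the separate, relaxed molecules of the two sides; both levels are run on one set of geometries, from B3LYP-D3(BJ)/def2-SVP; the energies are electronic, in the gas phase. The reaction energy of this step is -57.7 kcal/mol at B3LYP-D3(BJ)/def2-SVP, -51.6 kcal/mol at B3LYP-D3(BJ)/def2-TZVP: the reaction energy shifts by +6.1 kcal/mol. In this class, with 449 steps counted, shifts run from +5.9 kcal/mol to +8.0 kcal/mol in eight cases of ten, with a median of +6.7 kcal/mol; among those counted, this step lies inside that span. On a further step of the class, the reaction energy at B3LYP-D3(BJ)/def2-TZVP is estimated as the one at B3LYP-D3(BJ)/def2-SVP plus 6.7 kcal/mol, usually to within 1.3 kcal/mol (how far the span above reaches from its median); what the margin covers is the shift's spread among the counted steps, not the error of either level. Applied to this step, the rule turns -57.7 kcal/mol into -51.0 kcal/mol (plus 6.7 kcal/mol); at B3LYP-D3(BJ)/def2-TZVP the calculation gives -51.6 kcal/mol, a gap of 0.6 kcal/mol, inside the margin.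

How often such an estimate holds was counted on some computed cases of the class; for further cases it may hold less often.

On the same geometries the more reliable ωB97M-V/def2-TZVP gives this step a reaction energy of -65.2 kcal/mol.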